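`CC(=O)[N-:2][N+:9](C)=[CH2:1].CO[CH:3]=[CH2:4]`

Bonds to keep straight: C1-C3 forms and N2-C4 forms. Those are the two new bonds, and both are made in the same step. Nothing is marked as breaking. In the drawings C1-N9 drops to a single bond, and C3-C4 drops to a single bond as well.

The ylide is `CC(=O)[N-:2][N+:9](C)=[CH2:1]`. Its methylene end C1 is double-bonded to N9, which carries the formal positive charge and a methyl group. N2 next to it carries the formal negative charge and the acetyl group. The alkene is `CO[CH:3]=[CH2:4]`, with the methoxy group on C3 and C4 as the methylene end. C1, N9 and N2 come from one molecule and C3, C4 from the other, so the product `CO[C@@H:3]1[CH2:1][N:9](C)[N:2](C(C)=O)[CH2:4]1` has a five-membered ring. In that ring the methoxy carbon C3 sits next to C1, and C4 is attached to the acylated N2. The transition state located for this step is the exo one.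

The saddle point and the minima on both sides were optimised at B3LYP-D3(BJ)/def2-SVP in the gas phase. The other levels are single points on those same structures.

Questions for later me: how high is the barrier at the geometry's own level? What do the two other levels give for it? What do the three levels give for the reaction energy? By how much does each other level shift the barrier?

Convention before any energy: unless something else is named, an energy here is an electronic energy at B3LYP-D3(BJ)/def2-SVP in the gas phase, and a barrier is counted from the separated molecules.

Barriers, then: with the saddle point and the minima on both sides kept as optimised at B3LYP-D3(BJ)/def2-SVP, the barrier in electronic energy above the separated molecules in the gas phase comes to 12.6 kcal/mol at B3LYP-D3(BJ)/def2-SVP, 20.6 kcal/mol at B3LYP/6-31G(d) and 11.4 kcal/mol at PBE0-D3(BJ)/def2-SVP.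

Reaction energies next, same order of levels. The geometry's own level gives a reaction energy in electronic energy between the separate, relaxed molecules of the two sides at B3LYP-D3(BJ)/def2-SVP in the gas phase that comes to -42.1 kcal/mol. The second level yields a reaction energy in electronic energy between the separate, relaxed molecules of the two sides at B3LYP/6-31G(d)//B3LYP-D3(BJ)/def2-SVP in the gas phase that comes to -35.4 kcal/mol. From the third level comes a reaction energy in electronic energy between the separate, relaxed molecules of the two sides at PBE0-D3(BJ)/def2-SVP//B3LYP-D3(BJ)/def2-SVP in the gas phase that comes to -50.8 kcal/mol.

Now the shifts against the geometry's own level. Going from B3LYP-D3(BJ)/def2-SVP to B3LYP/6-31G(d)//B3LYP-D3(BJ)/def2-SVP, in electronic energy in the gas phase, raises the barrier, counted from the separated molecules, by 8.0 kcal/mol. Going from B3LYP-D3(BJ)/def2-SVP to PBE0-D3(BJ)/def2-SVP//B3LYP-D3(BJ)/def2-SVP, in electronic energy in the gas phase, lowers the barrier, counted from the separated molecules, by 1.2 kcal/mol.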